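A student asks: this nitrile oxide and this vinylpyridine can join in two orientations, so which alkene carbon goes to which end of the nitrile oxide, and how high is each barrier?

Let us begin with what the drawings tell us, before any calculation. In `Fc1ccc([C:8]#[N+:3][O-:2])cc1` a para-fluorophenyl ring sits on C8, C8 is joined to N3, and N3 carries O2, the oxygen with the formal negative charge. In `c1cncc([CH:1]=[CH2:7])c1` a pyridine ring sits on C1, and C1 is double-bonded to C7, a bare methylene end. The nitrile oxide offers two ends, C8 and O2, and the alkene offers two ends, C1 and C7.

That gives two possible pairings, and this is the fork. On the substituted carbon at oxygen path, `Fc1ccc([C:8]#[N+:3][O-:2])cc1.c1cncc([CH:1]=[CH2:7])c1>>Fc1ccc([C:8]2=[N:3][O:2][C@@H:1](c3cccnc3)[CH2:7]2)cc1`, C8-C7 forms and O2-C1 forms. On the substituted carbon at carbon path, `Fc1ccc([C:8]#[N+:3][O-:2])cc1.c1cncc([CH:1]=[CH2:7])c1>>Fc1ccc([C:8]2=[N:3][O:2][CH2:7][C@H:1]2c2cccnc2)cc1`, C8-C1 forms and O2-C7 forms. C7-C1 drops to a single bond and C8-N3 drops to a double bond on both paths. Each product holds a ring of five atoms: C8, N3, O2 and the two alkene carbons. Each path is one reaction step with one transition state, and both start from the same two separated molecules.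

What would one expect from these structures alone? The forecaster reasoned that C8 would bond best to the unsubstituted end C7 because both atoms should carry the larger orbital coefficient. It reasoned that the pyridine ring on C1 would sit well beside the small oxygen end. The forecaster thought that pairing C8 with C1 would put two rings close together at the ends of the same forming bond. The forecaster expected that the substituted carbon at oxygen path would have the lower barrier.

Barriers are counted from the separated molecules; unless something else is named they are given in electronic energy, in the gas phase, at ωB97M-V/def2-TZVP//B3LYP-D3(BJ)/def2-SVP. The blind forecast that the substituted carbon at oxygen path would have the lower barrier does not hold: the barrier in electronic energy above the separated molecules at ωB97M-V/def2-TZVP//B3LYP-D3(BJ)/def2-SVP in the gas phase on the substituted carbon at oxygen path, 12.2 kcal/mol, and that on the substituted carbon at carbon path, 11.7 kcal/mol, are about the same.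

Now take the two transition states one at a time, beginning with their geometry. The optimised structure shows lengths of 2.19 Å for C8-C7 and 2.45 Å for O2-C1 at the transition state of the substituted carbon at oxygen path. Beside it stand lengths of 2.20 Å for C8-C1 and 2.16 Å for O2-C7 at the transition state of the substituted carbon at carbon path.

How far have the forming bonds come? The bond orders are of Wiberg's kind, in the IAO basis, at B3LYP-D3(BJ)/def2-SVP. The mean share of their change in bond order that the two forming bonds have made at the transition state of the substituted carbon at oxygen path, 25%, is smaller than that at the transition state of the substituted carbon at carbon path, 31%. The transition state is early in both paths.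

The next question is how evenly the two forming bonds share that progress on each path. The synchronicity at the transition state of the substituted carbon at carbon path, 0.98, is larger than that at the transition state of the substituted carbon at oxygen path, 0.74. Looking at the substituted carbon at carbon path alone, O2-C7 and C8-C1 are about equally far along at the transition state of the substituted carbon at carbon path.

Now we can return to your question about the barriers and set them side by side. The barrier in electronic energy above the separated molecules at ωB97M-V/def2-TZVP//B3LYP-D3(BJ)/def2-SVP in the gas phase of the substituted carbon at carbon path and that of the substituted carbon at oxygen path lie 0.5 kcal/mol apart, which counts as about the same. The substituted carbon at carbon path and the substituted carbon at oxygen path lie too close to name a winner.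

Each path ends at its own ring product, and those two products deserve a look as well. Turning to them, the reaction energy in electronic energy between the separate, relaxed molecules of the two sides at ωB97M-V/def2-TZVP//B3LYP-D3(BJ)/def2-SVP in the gas phase on the substituted carbon at oxygen path, -49.6 kcal/mol, and that on the substituted carbon at carbon path, -48.7 kcal/mol, are about the same.

Finally, the method that produced the geometries yields its own pair of barriers: the barrier in electronic energy above the separated molecules at B3LYP-D3(BJ)/def2-SVP in the gas phase on the substituted carbon at carbon path, 8.4 kcal/mol, is higher than that on the substituted carbon at oxygen path, 7.1 kcal/mol.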